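`CC(C)[C:8]#[N+:3][O-:2].C[C:5](Cl)=[CH2:1]`

Picture a ring of five reacting atoms at the transition state, C8, N3 and O2 from one partner and C1 and C5 from the other, in the step `CC(C)[C:8]#[N+:3][O-:2].C[C:5](Cl)=[CH2:1]>>CC(C)[C:8]1=[N:3][O:2][CH2:1][C@:5]1(C)Cl`. What are you looking at on the left? The partner `CC(C)[C:8]#[N+:3][O-:2]` is a nitrile oxide. Its chain runs from C8 through N3 to O2, with a triple bond between C8 and N3, a formal plus charge on N3 and a formal minus charge on O2. An isopropyl group stands on C8. The other partner, `[CH2:1]=[C:5](C)Cl`, is an alkene: C5 and C1 share the double bond, C1 is a methylene end, and C5 bears a methyl group and a chlorine.

Which ends meet? Read the product, `CC(C)[C:8]1=[N:3][O:2][CH2:1][C@:5]1(C)Cl`, and you see C8 bonded to C5 and O2 bonded to C1. So C8-C5 and O2-C1 are the two new bonds. And what becomes of the multiple bonds you started with? The triple bond C8-N3 becomes a double bond, and C5-C1 drops to a single bond. You will also notice that N3-O2 is drawn as a single bond on both sides, and that the formal charges on N3 and O2 are gone from the product.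

Now walk around the product. You get a five-membered ring that runs C8, N3, O2, C1, C5 and back to C8. The isopropyl group is still on C8, C1 keeps its two hydrogens, and C5 is bonded to C8, C1, its methyl group and its chlorine. Does anything leave? No: every atom of both partners ends up in this one product. How high, then, is the barrier on the way there?

Energies are electronic, at B3LYP-D3(BJ)/def2-SVP; the barrier is counted from the complex of the two partners; each number in a solvent rests on single points at the gas-phase geometries and is set against the gas phase; 0.5 kcal/mol or less counts as about the same. The calculation finds a barrier of 19.8 kcal/mol in the gas phase for this step. With the conductor-like model, acetonitrile raises the barrier by 0.3 kcal/mol; toluene raises it by 0.2 kcal/mol: both count as about the same as in the gas phase. With SMD, acetonitrile raises the barrier by 0.3 kcal/mol; toluene raises it by 0.5 kcal/mol: both count as about the same as in the gas phase. Which of the two continuum models is used, the conductor-like one or SMD, moves the barrier by no more than 0.5 kcal/mol for either solvent. Charges are IAO charges. The labelled atoms are C8, N3 and O2 of the nitrile oxide and C1 and C5 of the alkene as drawn: C8-C5 and O2-C1 form, the triple bond C8-N3 becomes a double bond, and C5-C1 drops to a single bond. Signs aside, the labelled atoms bear 0.27 e less charge at the transition state than at the reactant end of the path. In every 100 steps computed alike whose labelled atoms bear over 0.10 e less charge, signs aside, at the transition state, acetonitrile in the conductor-like model lowers the barrier in 31, raises it in 33 and leaves it about the same in 36: this step belongs to the 36 with about the same barrier; in SMD acetonitrile leaves this step's barrier about the same.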